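`Cl[C:6]#[N+:9][O-:4].COC[CH:1]=[S:3]>>COC[C@@H:1]1[O:4][N:9]=[C:6](Cl)[S:3]1`

`C=C[C:6]#[N+:9][O-:4].COC[CH:1]=[S:3]>>C=C[C:6]1=[N:9][O:4][C@H:1](COC)[S:3]1`

One class holds both reactions shown: taken from left to right as drawn, either one is a 1,3-dipolar cycloaddition of a nitrile oxide to a thiocarbonyl group.

One group is exchanged between the two reactions: the chloro member carries a chlorine atom on C6, and the vinyl member carries a vinyl group there. The left-hand side of each reaction holds two molecules. One is the nitrile oxide, the chain C6, N9, O4, with a formal positive charge on N9 and a formal negative charge on O4. The other, the same in both members, is the thiocarbonyl compound, in which S3 is doubly bonded to C1 and C1 bears a methoxymethyl group. The right-hand side of each holds one uncharged molecule, a five-membered ring running from C1 through O4, N9, C6 and S3 and back to C1. In both members, C6-S3 and O4-C1 are the two new bonds. No atoms part company: the triple bond C6-N9 drops to a double bond, and S3-C1 drops to a single bond. The exchanged group stands directly on C6 on both sides: on the left-hand side, on the carbon of the triple bond; on the right-hand side, on the ring carbon between N9 and S3.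

The four reaction energies are electronic energies, computed for the gas phase; reactants and products keep the structures optimised at B3LYP-D3(BJ)/def2-SVP, at whichever level their energy is computed; both reaction energies are defined alike: the difference between the separate, relaxed molecules of the two sides, with the left-hand side subtracted; lower means further towards the negative; at 1.0 kcal/mol or less apart, two reaction energies are too close to call.

At B3LYP/def2-SVP the chloro member shows a reaction energy of -45.1 kcal/mol, the vinyl member one of -37.3 kcal/mol; the chloro member's reaction energy is the lower of the two, by 7.8 kcal/mol.

At B3LYP-D3(BJ)/def2-SVP, -51.3 kcal/mol is computed as the reaction energy of the chloro member, -44.1 kcal/mol as that of the vinyl member, so that the chloro member lies 7.2 kcal/mol lower.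

The difference, the vinyl member's reaction energy less the chloro member's, is what a formal exchange would cost or give: the vinyl member's reaction forwards together with the chloro member's backwards.

The chloro member's reaction energy shifts by -6.2 kcal/mol between B3LYP/def2-SVP and B3LYP-D3(BJ)/def2-SVP; the vinyl member's shifts by -6.8 kcal/mol; the difference between the two changes by 0.6 kcal/mol, from +7.8 kcal/mol to +7.2 kcal/mol.

The count for this class covers 83 pairs built from 59 reactions: by size, reaction energies shift by 6.5 kcal/mol in the median and differences change by 1.2 kcal/mol; eight in ten differences change by no more than 1.5 kcal/mol; a lower member can be named at B3LYP/def2-SVP in 66 pairs: at B3LYP-D3(BJ)/def2-SVP the same member is lower in 51, the other in none, and the call is too close in 15; this pair was itself counted for the class.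

For one more pair from the class, estimate the difference at B3LYP-D3(BJ)/def2-SVP by the one at B3LYP/def2-SVP; eight times out of ten the two lie within 1.5 kcal/mol; in 51 of the 66 ranked pairs the lower member stays the same; for a single reaction energy the median shift is 6.5 kcal/mol: at least twice a difference's 1.2 kcal/mol; the accuracy of either level is not what these counts test.

This pair's own difference changes by 0.6 kcal/mol between the two settings, within the rule's 1.5 kcal/mol; the ranking is the same both times: the chloro member lies lower at B3LYP/def2-SVP and at B3LYP-D3(BJ)/def2-SVP.

How often such an estimate holds was counted on some computed cases of the class; for further cases it may hold less often.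

On the same geometries the more reliable ωB97M-V/def2-TZVP gives reaction energies of -58.8 kcal/mol for the chloro member and -50.9 kcal/mol for the vinyl member.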